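`Cl[C:3]#[N+:9][N-:4]c1ccccc1.C[Se][CH:5]=[CH2:2]>>C[Se][C@H:5]1[N:4](c2ccccc2)[N:9]=[C:3](Cl)[CH2:2]1`

`Cl[C:3]#[N+:9][N-:4]c1ccccc1.C[CH:5]=[CH2:2]>>C[C@H:5]1[N:4](c2ccccc2)[N:9]=[C:3](Cl)[CH2:2]1`

The two reactions shown share their class: either one, taken from left to right as drawn, is a 1,3-dipolar cycloaddition of a nitrile imine to an alkene.

The single change between the two reactions is the group on C5: the methylseleno member carries a methylseleno group there, the methyl member a methyl group. The left-hand side of each reaction holds two separate molecules. One is the nitrile imine, common to both members: C3 bears chlorine and is triple-bonded to N9, which carries a formal positive charge, and N9 is joined to N4, which bears a phenyl group and a formal negative charge. The other is an alkene with the double bond C2-C5, in which C2 is a methylene end. The right-hand side of each reaction is one molecule, built on a five-membered ring of C5, N4, N9, C3 and C2. Two bonds are new there: C3-C2 forms and N4-C5 forms. C2-C5 drops to a single bond, C3-N9 is drawn as a double bond, and the formal charges on N9 and N4 are gone. No pair of atoms bonded on the left-hand side has lost its link altogether. The changed group sits on C5, an atom whose bonds change: on the left-hand side at one end of the alkene, on the right-hand side on the ring carbon bonded to N4 and C2.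

The structures of reactants and products were optimised once, at B3LYP-D3(BJ)/def2-SVP, and their harmonic frequencies come from that level too; right-hand side less left-hand side, taken between the separate, relaxed molecules of the two sides: that is either member's reaction energy; the four reaction energies are computed at B3LYP-D3(BJ)/def2-SVP for the gas phase; lower means more negative or less positive, and a lower member is named only where the two differ by more than 1.0 kcal/mol; each free energy is that of ideal gases at 1 atm and 298.15 K; both reactions join two molecules into one; the entropy lost with the free motion of two molecules enters only the free energy, with a plus sign. The methylseleno member's reaction energy in electronic energy amounts to -72.9 kcal/mol, the methyl member's to -71.6 kcal/mol: a difference of 1.3 kcal/mol, and the methylseleno member lies lower. The reaction energies in free energy are -54.3 kcal/mol (the methylseleno member) and -52.8 kcal/mol (the methyl member); the methylseleno member's reaction energy is the lower of the two, by 1.5 kcal/mol. Subtracting the methylseleno member's reaction energy from the methyl member's gives the energy of a formal exchange: the methyl member's reaction forwards, the methylseleno member's backwards. The shifts from electronic energy to free energy are +18.6 kcal/mol (the methylseleno member) and +18.8 kcal/mol (the methyl member); that takes the difference from +1.3 kcal/mol to +1.5 kcal/mol: a change of 0.2 kcal/mol. For 149 pairs from 178 reactions of the class, 0.4 kcal/mol is the median size of a difference's change, 19.2 kcal/mol that of a reaction energy's shift; in eight pairs out of ten the change is 0.8 kcal/mol or less; a lower member can be named in electronic energy in 101 pairs: in free energy the same member is lower in 93, the other in none, and the call is too close in 8; this pair is part of that count. For one more pair from the class, take the difference in free energy to be its value in electronic energy: within 0.8 kcal/mol of that value eight times out of ten; the ranking is kept in 93 of 101 ranked pairs; for a single reaction energy the median shift is 19.2 kcal/mol, two times the difference's 0.4 kcal/mol or more; the 0.8 kcal/mol reflects how the differences scatter, not how accurate the harmonic treatment is. In this pair the difference changes by 0.2 kcal/mol, within the rule's 0.8 kcal/mol; in electronic energy as in free energy, the lower reaction energy belongs to the methylseleno member.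

How often such an estimate holds was counted on some computed cases of the class; for further cases it may hold less often.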